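In the reactant `[H]/[O+:1]=[C-:8]\[CH2:2][C:6](N)=O` the carbon C8 carries a formal negative charge and is drawn with a double bond to O1, which bears a hydrogen and a formal positive charge. On its other side C8 is joined to the methylene carbon C2, and C2 in turn holds C6, the carbonyl carbon of a primary amide group. The amide thus stands one atom away from C8. In the product `N[C:6](=O)[C:8]([OH:1])=[CH2:2]` the amide carbon sits on C8 itself, O1 has become a hydroxyl oxygen, and C2 is a terminal methylene end. The whole step reads `[H]/[O+:1]=[C-:8]\[CH2:2][C:6](N)=O>>N[C:6](=O)[C:8]([OH:1])=[CH2:2]`.

Comparison of the two drawings gives the bonds that must change. C6-C8 forms and C6-C2 breaks, so the amide group migrates from one carbon to its neighbour. C8-O1 drops to a single bond, and C8-C2 rises to a double bond. The hydrogen on O1 and the atoms within the amide group keep their partners. At the saddle point the reacting atoms C2, C6 and C8 form a ring of three atoms.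

The saddle point and the minima on both sides were optimised at B3LYP-D3(BJ)/def2-SVP in the gas phase; the remaining levels are single points on those structures. Two questions are open. How high is the climb for this migration at the level of the optimisation? How much does that number move when the level is changed while the structures are kept? For what comes next, energies are given in electronic energy at B3LYP-D3(BJ)/def2-SVP in the gas phase, unless something else is named, and a barrier is counted from the minimum at the reactant end of the path.

According to the calculation, keeping the structures of the saddle point and of the minima on both sides as B3LYP-D3(BJ)/def2-SVP gave them, the barrier in electronic energy above the minimum at the reactant end of the path in the gas phase is 29.7 kcal/mol at B3LYP-D3(BJ)/def2-SVP, 29.3 kcal/mol at B3LYP/def2-SVP, 28.0 kcal/mol at M06-2X/def2-TZVP and 29.5 kcal/mol at ωB97M-V/def2-TZVP.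

The reaction energies come next, in the same order of levels. At the level of the optimisation the calculation gives a reaction energy in electronic energy between the minima at the two ends of the path at B3LYP-D3(BJ)/def2-SVP in the gas phase that comes to -37.7 kcal/mol. Leaving out the dispersion term gives a reaction energy in electronic energy between the minima at the two ends of the path at B3LYP/def2-SVP//B3LYP-D3(BJ)/def2-SVP in the gas phase that comes to -37.8 kcal/mol. The next single point gives a reaction energy in electronic energy between the minima at the two ends of the path at M06-2X/def2-TZVP//B3LYP-D3(BJ)/def2-SVP in the gas phase that comes to -38.6 kcal/mol. The remaining one gives a reaction energy in electronic energy between the minima at the two ends of the path at ωB97M-V/def2-TZVP//B3LYP-D3(BJ)/def2-SVP in the gas phase that comes to -36.3 kcal/mol.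

The shifts of the barrier against the level of the optimisation remain. As for the dispersion term, at B3LYP-D3(BJ)/def2-SVP, in electronic energy, the D3(BJ) dispersion term moves the barrier, counted from the minimum at the reactant end of the path, by 0.4 kcal/mol, which counts as about the same. For the second comparison the calculation finds that in electronic energy in the gas phase, the change from B3LYP-D3(BJ)/def2-SVP to M06-2X/def2-TZVP//B3LYP-D3(BJ)/def2-SVP lowers the barrier, counted from the minimum at the reactant end of the path, by 1.7 kcal/mol. For the third it finds that in electronic energy in the gas phase, the change from B3LYP-D3(BJ)/def2-SVP to ωB97M-V/def2-TZVP//B3LYP-D3(BJ)/def2-SVP moves the barrier, counted from the minimum at the reactant end of the path, by 0.2 kcal/mol, which counts as about the same.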